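`C[C:3]1=[CH:8][CH2:4][CH2:10][CH:2]=[C:12]1c1ccccn1.Cl[C:1]#[CH:13]`

Which of H4-C13, H10-C1, C4-H4 and C10-H10 have to be made, and which broken, in `C[C:3]1=[CH:8][CH2:4][CH2:10][CH:2]=[C:12]1c1ccccn1.Cl[C:1]#[CH:13]>>C[c:3]1[cH:8][cH:4][cH:10][cH:2][c:12]1-c1ccccn1.Cl[CH:1]=[CH2:13]`?

As drawn, from left to right, this step is a transfer of two hydrogens from a cyclohexadiene to an alkyne, drawn as one step.

H4-C13 and H10-C1 are new on the product side. C4-H4 and C10-H10 are gone.

What does the cyclohexadiene carry? Its six-membered carbon ring runs through C3, C8, C4, C10, C2 and C12, with double bonds at C3-C8 and C2-C12. C3 bears a methyl group. C12 bears a pyridine ring, bound through the ring carbon next to its nitrogen. C4 and C10 are neighbouring methylene carbons: H4 is one of the two hydrogens on C4, and H10 is one of the two on C10.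

What does the alkyne carry? It is chloroethyne, with a triple bond at C13-C1, a chlorine on C1 and one hydrogen on C13.

Where does each hydrogen go? H4 passes from C4 to C13, and H10 passes from C10 to C1. Each alkyne carbon receives one hydrogen.

What stands on the product side? The alkyne has become chloroethene: C13-C1 is a double bond, C1 holds the chlorine and the former H10, and C13 holds the former H4 and its original hydrogen. The ring has become a benzene ring, in which C4 and C10 each hold one hydrogen and C4-C10 gains double-bond character. The molecule is a methylbenzene with the pyridine ring on the adjacent ring carbon.

All energies are electronic energies in the gas phase; the two levels differ in how the energy is computed, not in the structures: the geometries are those of B3LYP-D3(BJ)/def2-SVP; reaction energies are differences between the separate, relaxed molecules of the two sides.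

This step's reaction energy reads -60.5 kcal/mol at B3LYP-D3(BJ)/def2-SVP and -59.7 kcal/mol at B3LYP-D3(BJ)/def2-TZVP: the reaction energy shifts by +0.8 kcal/mol.

Among the 46 steps counted for this class, the median shift is +0.9 kcal/mol and eight of ten fall between +0.6 kcal/mol and +1.4 kcal/mol; among those counted, this step lies inside that span.

For a further step in this class, the estimate of the reaction energy at B3LYP-D3(BJ)/def2-TZVP is the value at B3LYP-D3(BJ)/def2-SVP plus 0.9 kcal/mol, allowing 0.5 kcal/mol, that span's farthest reach from its median; it is the shift's spread that the margin measures: how near either level comes to the true value is another matter; in this class the margin exceeds half of the median shift (0.5 kcal/mol against 0.9 kcal/mol): eight of ten counted steps shift the same way, by anything from +0.6 kcal/mol to +1.4 kcal/mol, so the rule gives the direction rather than the size.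

Worked on this step, -60.5 kcal/mol plus 0.9 kcal/mol makes -59.6 kcal/mol; the calculation at B3LYP-D3(BJ)/def2-TZVP has -59.7 kcal/mol; the two values lie 0.1 kcal/mol apart, inside the margin; if the 0.9 kcal/mol is left out, the gap comes to 0.8 kcal/mol.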